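`CC(C)/[CH:9]=[S+:4]/[O-:7].CO[C:8]#[C:2]C`

We begin with the ring of five atoms in which the bonds change, C9, S4, O7, C8 and C2, and we write the step out: `CC(C)/[CH:9]=[S+:4]/[O-:7].CO[C:8]#[C:2]C>>CO[C:8]1=[C:2](C)[C@@H:9](C(C)C)[S:4][O:7]1`. As drawn, from left to right, this step is a 1,3-dipolar cycloaddition of a sulfine (a thiocarbonyl oxide) to an alkyne. This sulfine has two forms, and this step starts from the one with the larger group on carbon across from the oxygen; its barrier and reaction energy count from that form alone. On the board, C9, S4 and O7 belong to the sulfine `CC(C)/[CH:9]=[S+:4]/[O-:7]`, and C8 and C2 belong to the alkyne `C[C:2]#[C:8]OC`. C9 carries the isopropyl group, C8 the methoxy group and C2 the methyl group. Two bonds form, C9-C2 and O7-C8. C9-S4 drops to a single bond, and C8-C2 drops from a triple to a double bond.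

Now we have one saddle point, and we ask what number to write beside it. How high is it? Does that number stay put when we change the kind of energy? From where do we count it?

We need a convention to start. Here the level is ωB97M-V/def2-TZVP//B3LYP-D3(BJ)/def2-SVP in the gas phase, energies are told in electronic energy and a barrier is measured from the separated molecules, save where something else is named. For this saddle point, the calculation gives a barrier that comes to 19.0 kcal/mol above the separated molecules, in electronic energy at ωB97M-V/def2-TZVP//B3LYP-D3(BJ)/def2-SVP in the gas phase.

Now we walk along the kinds of energy, one rung at a time. The next rung carries a barrier that comes to 20.5 kcal/mol above the separated molecules, in electronic energy with zero-point energy at ωB97M-V/def2-TZVP//B3LYP-D3(BJ)/def2-SVP in the gas phase. The rung after it carries a barrier that comes to 19.7 kcal/mol above the separated molecules, in enthalpy at ωB97M-V/def2-TZVP//B3LYP-D3(BJ)/def2-SVP in the gas phase.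

The free energy of activation is the free energy of the saddle point minus that of the starting state, at a chosen temperature and standard state. Here we write a barrier that comes to 34.6 kcal/mol above the separated molecules, in free energy (harmonic, 1 atm) at ωB97M-V/def2-TZVP//B3LYP-D3(BJ)/def2-SVP in the gas phase. A separate treatment of the low modes brings us to a barrier that comes to 34.5 kcal/mol above the separated molecules, in free energy (low modes after Grimme, 1 atm) at ωB97M-V/def2-TZVP//B3LYP-D3(BJ)/def2-SVP in the gas phase. A change of standard state gives a barrier that comes to 32.7 kcal/mol above the separated molecules, in free energy (harmonic, 1 M) at ωB97M-V/def2-TZVP//B3LYP-D3(BJ)/def2-SVP in the gas phase. With both changes in place, we have a barrier that comes to 32.6 kcal/mol above the separated molecules, in free energy (low modes after Grimme, 1 M) at ωB97M-V/def2-TZVP//B3LYP-D3(BJ)/def2-SVP in the gas phase.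

Next we turn to the zero, because the two partners can also start from the complex that they form. Counted from there, the saddle point carries a barrier that comes to 24.3 kcal/mol above the complex of the two partners, in electronic energy at ωB97M-V/def2-TZVP//B3LYP-D3(BJ)/def2-SVP in the gas phase. The free-energy entry on this zero is a barrier that comes to 28.5 kcal/mol above the complex of the two partners, in free energy (harmonic, 1 atm) at ωB97M-V/def2-TZVP//B3LYP-D3(BJ)/def2-SVP in the gas phase.

How far apart do the two zeros lie? Counted from the complex of the two partners the barrier in electronic energy at B3LYP-D3(BJ)/def2-SVP in the gas phase is 9.1 kcal/mol higher than counted from the separated molecules. Keep basis-set superposition in mind: with a double-zeta basis, partners that sit close use each other's basis functions, so the complex and the saddle point both come out a few kcal/mol too low relative to the separated molecules.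

Where does the step lead? The path ends at the product `COC1=C(C)[C@@H](C(C)C)SO1`. The step has a reaction energy of -64.6 kcal/mol between the minima at the two ends of the path, in electronic energy at B3LYP-D3(BJ)/def2-SVP in the gas phase. The path shows a reaction energy of -57.2 kcal/mol between the minima at the two ends of the path, in electronic energy at ωB97M-V/def2-TZVP//B3LYP-D3(BJ)/def2-SVP in the gas phase.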